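`c1cc([C:3]2=[CH:9][C:2](=[O:4])[C:6](=[O:8])[O:1]2)ccn1>>c1cc([C:3]([CH:9]=[C:2]=[O:4])=[O:1])ccn1.[C-:6]#[O+:8]`

`FC(F)[C:3]1=[CH:9][C:2](=[O:4])[C:6](=[O:8])[O:1]1>>FC(F)[C:3]([CH:9]=[C:2]=[O:4])=[O:1].[C-:6]#[O+:8]`

Taken from left to right as drawn, the one reaction is a loss of carbon monoxide from a furan-2,3-dione to an alpha-oxoketene and so is the other.

The 4-pyridyl member and the difluoromethyl member differ in one group, the one on C3: a 4-pyridyl ring in the one, a difluoromethyl group in the other. The left-hand side of each reaction is one molecule built on a five-membered ring of four carbons and one oxygen. The ring runs O1, C3, C9, C2, C6 and back to O1, with C9-C3 drawn as a double bond and with carbonyl oxygens on two neighbouring ring carbons, O4 on C2 and O8 on C6. The right-hand side is two molecules: carbon monoxide, made of C6 and O8, and an open chain with a carbonyl at C3 and O1, joined through C9 to a ketene end at C2 and O4. The O1-C6 bond breaks and the C6-C2 bond breaks, and the ring is gone. No new pair of atoms is joined. O1-C3 rises to a double bond, C2-C9 rises to a double bond, C9-C3 drops to a single bond and C6-O8 rises to a triple bond. On both sides the changed group is attached to C3, an atom with two changing bonds, and it stands next to O1, the atom that parts from C6.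

Two reaction energies within 1.0 kcal/mol of each other are too close to call; otherwise the more negative one is named as the lower; the four reaction energies are computed at B3LYP-D3(BJ)/def2-SVP for the gas phase; neither kind of energy has structures of its own: structures and harmonic frequencies are those of B3LYP-D3(BJ)/def2-SVP; both reaction energies are defined alike: the difference between the separate, relaxed molecules of the two sides, with the left-hand side subtracted; the conditions behind a free energy are an ideal gas at 1 atm for each molecule, and 298.15 K; one molecule ends as two in both reactions: translation and rotation are gained at the cost of vibration, a gain of entropy that the free energy counts and the electronic energy does not.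

In electronic energy the reaction energy of the 4-pyridyl member is 21.4 kcal/mol and that of the difluoromethyl member 16.5 kcal/mol: a difference of 4.9 kcal/mol, and the difluoromethyl member lies lower.

Taken in free energy, the reaction energy is 5.3 kcal/mol in the 4-pyridyl member's case and 0.8 kcal/mol in the difluoromethyl member's; the difference comes to 4.5 kcal/mol, and the lower value belongs to the difluoromethyl member.

On paper, the difluoromethyl member's reaction forwards and the 4-pyridyl member's backwards add up to an exchange, whose energy is the difluoromethyl member's reaction energy less the 4-pyridyl member's.

Between electronic energy and free energy the shifts in reaction energy are -16.1 kcal/mol for the 4-pyridyl member, -15.7 kcal/mol for the difluoromethyl member; with its sign, the difference is -4.9 kcal/mol before and -4.5 kcal/mol after the change, 0.4 kcal/mol apart.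

From 235 reactions of this class 341 pairs were formed and counted: a pair's difference changes by a median of 0.3 kcal/mol, against 15.7 kcal/mol for a reaction energy alone, both as sizes; in eight pairs out of ten the change is 0.6 kcal/mol or less; 196 pairs can be ranked in electronic energy, and in free energy the ranking is unchanged in 188, reversed in none and lost, as too close, in 8; that count includes this pair.

Given a further pair from this class, no correction is applied: the difference in electronic energy is taken over in free energy, and eight times out of ten that misses by 0.6 kcal/mol or less; of the 196 ranked pairs the ranking survives in 188; the 0.3 kcal/mol of a difference compares with 15.7 kcal/mol for a reaction energy on its own: at least double; the 0.6 kcal/mol reflects how the differences scatter, not how accurate the harmonic treatment is.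

Carried over unchanged, this pair's difference would be off by 0.4 kcal/mol, within the 0.6 kcal/mol allowed; in electronic energy as in free energy, the lower reaction energy belongs to the difluoromethyl member.

How often such an estimate holds was counted on some computed cases of the class; for further cases it may hold less often.

The electronic reaction energies are better taken from ωB97M-V/def2-TZVP, which on the same geometries gives +13.4 kcal/mol for the 4-pyridyl member and +9.9 kcal/mol for the difluoromethyl member. In free energy that makes -2.7 kcal/mol for the 4-pyridyl member and -5.8 kcal/mol for the difluoromethyl member, which is downhill, not uphill.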